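The question is which bonds change in the step `FC(F)(F)O[CH2:3]/[CH:7]=[CH:8]\[CH:1]=[CH2:2]>>FC(F)(F)O/[CH:3]=[CH:7]\[CH:8]=[CH:1]/[CH3:2]` and what barrier the calculation finds for it.

H3-C2 has to be made and H3-C3 has to be broken. The step drawn here, read from left to right, is a [1,5]-sigmatropic hydrogen shift.

The reactant `[CH2:2]=[CH:1]/[CH:8]=[CH:7]\[CH2:3]OC(F)(F)F` is an open-chain ether: a chain of five carbons, C3, C7, C8, C1 and C2, linked through an oxygen at C3 to a trifluoromethyl group. C3 is the saturated end of the chain, and it bears that oxygen, the hydrogen H3 and a second hydrogen. The chain holds two double bonds, C7-C8 and C1-C2, joined by the single bond C8-C1. As drawn, C3 and C1 stand cis across C7-C8. C2 is the methylene end of the chain and bears two hydrogens. C7, C8 and C1 bear one hydrogen each, and they keep it in the step. Neither structure holds a ring, and neither carries a formal charge.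

H3 passes between the two ends of the chain, from C3 to C2. Four carbon-carbon bonds change their order along the way. C3-C7 rises to a double bond. C7-C8 drops to a single bond. C8-C1 rises to a double bond. C1-C2 drops to a single bond.

In the product `[CH3:2]/[CH:1]=[CH:8]\[CH:7]=[CH:3]/OC(F)(F)F`, C2 is a methyl carbon bearing the former H3, and C3 bears the oxygen and one hydrogen. As drawn, the oxygen and C8 stand cis across C3-C7, and C7 and C2 stand cis across C8-C1.

Counted from the reactant at its lowest located minimum: electronic energies, gas phase, geometries from B3LYP-D3(BJ)/def2-SVP throughout. Between M06-2X/def2-TZVP and ωB97M-V/def2-TZVP this step's barrier moves by 0.0 kcal/mol: from 39.7 kcal/mol to 39.7 kcal/mol. That move has a median of +0.2 kcal/mol in its class (502 steps computed alike) and runs from -0.4 kcal/mol to +1.0 kcal/mol in eight of ten: this step lies inside that span. Between M06-2X/def2-TZVP and ωB97M-V/def2-TZVP the class's median move is small, +0.2 kcal/mol: on a next step of this class computed alike it is the allowance that counts: 0.8 kcal/mol around the barrier at M06-2X/def2-TZVP with the median added, as in eight of ten or more of these steps. This step's own sum, 39.9 kcal/mol, misses its barrier at ωB97M-V/def2-TZVP by 0.2 kcal/mol: within the allowance.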